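What sits on the reacting atoms? Drawn out, the reaction is `C1CC1/[CH:1]=[CH:4]/[CH:9]=[CH2:8].O=C[C:7](Cl)=[CH2:2]>>O=C[C@:7]1(Cl)[CH2:8][CH:9]=[CH:4][C@@H:1](C2CC2)[CH2:2]1`. C1 carries a cyclopropyl ring and C8 is a methylene end. C7 carries a chlorine atom and a formyl group, and C2 is a methylene end.

The step drawn here, read from left to right, is a Diels-Alder reaction.

Which bonds change? Two bonds form, C8-C7 and C1-C2, and they close a six-membered ring. C9-C4 rises to a double bond, while C8-C9, C4-C1 and C7-C2 each drop to a single bond. The transition state is exo, with the formyl group s-cis to the C7-C2 double bond.

What should the structures promise? From them one would expect the cyclopropyl group on C1 to be a weak donor. The aldehyde group and the chlorine on C7 should activate the dienophile. The forecaster reasoned that pairing C1 with C2 and C8 with C7 was the weaker polar match. It also thought C8-C7 would have to form at a fully substituted carbon. The forecaster expected that pairing to add to the barrier. For the overall energy, the forecaster reasoned that trading two pi bonds for two sigma bonds would release energy. It thought the lost conjugation and the chlorine-bearing quaternary carbon would trim that gain.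

How high is the climb? Unless something else is named, barriers are counted from the separated molecules and given in electronic energy, in the gas phase, at ωB97M-V/def2-TZVP//B3LYP-D3(BJ)/def2-SVP. The calculation arrives at a 16.3 kcal/mol barrier at ωB97M-V/def2-TZVP//B3LYP-D3(BJ)/def2-SVP in the gas phase, in electronic energy, above the separated molecules. As for the climb itself, the blind forecast of 19.0 kcal/mol for the barrier in electronic energy above the separated molecules at ωB97M-V/def2-TZVP//B3LYP-D3(BJ)/def2-SVP in the gas phase came out 2.7 kcal/mol too high.

What do the other kinds of energy say? Zero-point energy comes in first, with an 18.2 kcal/mol barrier at ωB97M-V/def2-TZVP//B3LYP-D3(BJ)/def2-SVP in the gas phase, in electronic energy with zero-point energy, above the separated molecules. The enthalpy of activation is the heat taken up at constant pressure in going from the reactants to the saddle point, with vibrational energy counted at both ends. Here the computed figure is a 17.4 kcal/mol barrier at ωB97M-V/def2-TZVP//B3LYP-D3(BJ)/def2-SVP in the gas phase, in enthalpy, above the separated molecules. Next stands a 31.6 kcal/mol barrier at ωB97M-V/def2-TZVP//B3LYP-D3(BJ)/def2-SVP in the gas phase, in free energy (harmonic, 1 atm), above the separated molecules. The treatment of the low modes leads to a 32.2 kcal/mol barrier at ωB97M-V/def2-TZVP//B3LYP-D3(BJ)/def2-SVP in the gas phase, in free energy (low modes after Grimme, 1 atm), above the separated molecules. The standard state comes last, with a 29.7 kcal/mol barrier at ωB97M-V/def2-TZVP//B3LYP-D3(BJ)/def2-SVP in the gas phase, in free energy (harmonic, 1 M), above the separated molecules and a 30.3 kcal/mol barrier at ωB97M-V/def2-TZVP//B3LYP-D3(BJ)/def2-SVP in the gas phase, in free energy (low modes after Grimme, 1 M), above the separated molecules.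

From where is the climb counted? The two partners form a complex at the reactant end of the path, and that minimum offers an 18.5 kcal/mol barrier at ωB97M-V/def2-TZVP//B3LYP-D3(BJ)/def2-SVP in the gas phase, in electronic energy, above the complex of the two partners. The same zero carries a 22.1 kcal/mol barrier at ωB97M-V/def2-TZVP//B3LYP-D3(BJ)/def2-SVP in the gas phase, in free energy (harmonic, 1 atm), above the complex of the two partners. Counted from the complex of the two partners the barrier in electronic energy at B3LYP-D3(BJ)/def2-SVP in the gas phase is 4.3 kcal/mol higher than counted from the separated molecules. Keep basis-set superposition in mind: with a double-zeta basis, partners that sit close use each other's basis functions, so the complex and the saddle point both come out a few kcal/mol too low relative to the separated molecules.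

Where does the step lead? The path closes with a -38.7 kcal/mol reaction energy at ωB97M-V/def2-TZVP//B3LYP-D3(BJ)/def2-SVP in the gas phase, in electronic energy, between the minima at the two ends of the path. The geometry method has a -33.9 kcal/mol reaction energy at B3LYP-D3(BJ)/def2-SVP in the gas phase, in electronic energy, between the minima at the two ends of the path. The two sides show a -46.9 kcal/mol reaction energy at ωB97M-V/def2-TZVP//B3LYP-D3(BJ)/def2-SVP in the gas phase, in electronic energy, between the separate, relaxed molecules of the two sides. The blind forecast of -38.0 kcal/mol for the reaction energy in electronic energy between the separate, relaxed molecules of the two sides at ωB97M-V/def2-TZVP//B3LYP-D3(BJ)/def2-SVP in the gas phase came out 8.9 kcal/mol too high.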